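Which groups sit on or next to the reacting atoms in `C[C:8]([O:5][CH2:7][C:3](c1ccc(F)cc1)=[CH2:1])=[S:2]>>C[C:8](=[O:5])[S:2][CH2:1][C:3](c1ccc(F)cc1)=[CH2:7]`? A methyl group sits on C8, and a para-fluorophenyl group sits on C3.

The step drawn here, read from left to right, is a [3,3] rearrangement of an O-allylic thiono compound to the S-allylic thiolo compound, drawn as one step.

What is the molecule on the left? In `[CH2:1]=[C:3]([CH2:7][O:5][C:8](C)=[S:2])c1ccc(F)cc1`, C8 has a double bond to S2 and a single bond to O5. O5 is joined to the methylene carbon C7, and C7 is joined to C3. C3 has a double bond to the methylene end C1.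

What is the molecule on the right? In `[CH2:7]=[C:3]([CH2:1][S:2][C:8](C)=[O:5])c1ccc(F)cc1`, C8 has a double bond to O5 and a single bond to S2. S2 is joined to the methylene carbon C1, and C1 is joined to C3. C3 has a double bond to the methylene end C7.

Which bonds are new on the product side, and which are gone? S2-C1 forms, joining sulfur to carbon, and O5-C7 breaks, parting oxygen from carbon. C8-O5 rises to a double bond, and C7-C3 rises to a double bond. S2-C8 drops to a single bond, and C3-C1 drops to a single bond.

The geometries come from B3LYP-D3(BJ)/def2-SVP and stay the same at both levels; the comparison is of electronic energies in the gas phase; each reaction energy is taken between the reactant and the product, each at its lowest located minimum.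

At B3LYP-D3(BJ)/def2-SVP this step's reaction energy is -12.6 kcal/mol; at B3LYP-D3(BJ)/def2-TZVP it is -14.6 kcal/mol: a shift of -2.0 kcal/mol.

Within the class, over 367 counted steps, the median shift is -2.3 kcal/mol and eight of ten fall between -2.7 kcal/mol and -1.8 kcal/mol; this step is among those counted and lies inside that span.

With a further step of this class in hand, the reaction energy at B3LYP-D3(BJ)/def2-TZVP is estimated as the one at B3LYP-D3(BJ)/def2-SVP less 2.3 kcal/mol, with a margin of 0.5 kcal/mol, as far as that span reaches from the median; that margin is on the change of level alone.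

This step by the rule: -12.6 kcal/mol less 2.3 kcal/mol comes to -14.9 kcal/mol, where B3LYP-D3(BJ)/def2-TZVP gives -14.6 kcal/mol, 0.3 kcal/mol away, inside the margin; the rule aside, 2.0 kcal/mol separates the value at B3LYP-D3(BJ)/def2-SVP from the value at B3LYP-D3(BJ)/def2-TZVP.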